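Note to self on this step. What the forecaster could see: the structures, the bonds that change and what was asked. What it could not see: any number of the calculation.

The step as drawn: `Clc1n[c:4]([Cl:5])c2cc(C(NCc3cc(C)c(-c4c(C)nn(c4)C)cn3)=O)[nH]c2c1.C1CCC[NH:6]1>>[c:4]1([NH+:6]2CCCC2)nc(Cl)cc2c1cc([nH]2)C(=O)NCc1ncc(-c2cn(nc2C)C)c(C)c1.[Cl-:5]`

Reading the drawing, the substrate carries two chlorines on its six-membered nitrogen ring, and Cl5 sits on C4, a carbon bonded to the ring nitrogen. The pyrrolidine is a five-membered ring with one nitrogen, N6, which bears one hydrogen. One bond forms and one breaks: C4-N6 forms and C4-Cl5 breaks. In the product N6 keeps its hydrogen and bears a formal positive charge, Cl5 is a chloride ion, and the second chlorine stays on the ring.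

As drawn, the step is an attack by a neutral amine at a heteroaryl carbon that bears chlorine.

The forecaster reasoned that C4 should be activated because negative charge could move onto the adjacent ring nitrogen. It expected the fused pyrrole ring to make C4 less electrophilic by donating electron density. The forecaster thought the main difficulty would be charge. It reasoned that a neutral amine and a neutral ring would have to develop separated charges, and it thought that nothing here would stabilise them. It expected the N6 hydrogen to lean toward the departing chlorine, and it thought this contact should offset part of the charge separation. The forecaster judged the barrier by weighing the poor charge stabilisation against that contact.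

For the transition state, the forecaster expected C4-N6 to be largely formed but longer than a finished bond. It expected C4-Cl5 to be stretched well beyond its normal length because chloride would have to carry substantial negative charge before the structure could collapse.

Now the calculation.

The source of the structures and energies is a neural network potential, OrbMol v2.

Barriers count from the complex of the two partners, in gas-phase electronic energy, unless said otherwise.

This step has a barrier of 21.9 kcal/mol. The blind forecast of 35.0 kcal/mol for the barrier came out 13.1 kcal/mol too high. The path began from a single initial conformer.

The overall energy change is a -16.7 kcal/mol reaction energy from the first minimum to the last, the products lying together as an ion pair.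

Next, the electrons. Bond orders (Wiberg) and charges are from GFN2-xTB.

The two changing bonds show a C4-N6 bond order of 0.56 in the transition state and a C4-Cl5 bond order of 0.82. Between the partners, the pyrrolidine has given up charge at the transition state, and the substrate has taken up charge at the transition state.

Then the lengths, nitrogen side to begin with. The optimised structures have C4-N6 of length 1.46 Å in the path's last minimum and C4-N6 at 1.75 Å at the saddle. The guess of 1.70 Å for C4-N6 proved 0.05 Å too short.

On the chlorine side, the calculation yields C4-Cl5 of length 1.73 Å at the reactant end and C4-Cl5 at 1.86 Å in the transition state. The guess of 2.25 Å for C4-Cl5 was 0.39 Å too long. The potential was built to copy ωB97M-V/def2-TZVPD. The energy of the saddle point was lowered by three tenths of a kcal/mol, to agree with DFT on similar steps.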